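What did the forecaster have in front of it? The structures, the list of bonds that change, the method and the medium. No energy, no length, no bond order. I start from the same place.

The reactant is `CC(=O)[C:3](/[CH:4]=[CH:9]\[CH:8]=[CH2:2])=[O:5]`. The product is `CC(=O)[C:3]1=[CH:4][CH:9]=[CH:8][CH2:2][O:5]1`. I trace the chain: O5, C3, C4, C9, C8, C2. One end is a carbonyl oxygen, the other a terminal methylene carbon. C2-O5 forms. Nothing breaks. The product ring has six members as drawn. An acetyl group hangs on C3 and stays outside the ring.

Now the double bonds. C3-O5 drops to a single bond. C4-C3 rises to a double bond. C9-C4 drops to a single bond. C8-C9 rises to a double bond. C2-C8 drops to a single bond. Every bond of the chain shifts by one place. That is all the drawing tells me.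

Next, the forecast. The forecaster reasoned that this is a ring closure of a conjugated chain that carries oxygen at one end. It expected the carbon-oxygen bond to form more readily than a carbon-carbon bond would in an all-carbon chain. It reasoned that the chain is already polarized, so the barrier should lie somewhat under that of the all-carbon case. The forecaster thought that the acetyl group would make the oxygen less nucleophilic, but that it would also stabilize the product side. It expected a cost for coiling the chain to be folded into the barrier. For the new bond, the forecaster pictured a distance roughly midway between a mere contact and the final ring bond. The forecaster concluded that the transition state would therefore be central.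

Now I turn to the calculation. I take geometry before energy. How close are the two ends at the saddle point? The optimised structure has C2-O5 measuring 1.99 Å at the transition state, against C2-O5 measuring 1.43 Å at the product end of the path. On this distance, the blind forecast of 2.05 Å for C2-O5 at the transition state is 0.06 Å longer than the calculated value and counts as a hit.

How far have the bonds come? A convention is needed here: the bond orders are of Wiberg's kind, in the IAO basis and the charges are IAO charges, at B3LYP-D3(BJ)/def2-SVP. The new bond shows a bond order of 0.38 for C2-O5 at the transition state. The carbonyl end keeps a bond order of 1.50 for C3-O5, and next to it I find a bond order of 1.30 for C4-C3. Along the carbon chain stand a bond order of 1.41 for C9-C4, a bond order of 1.42 for C8-C9 and a bond order of 1.43 for C2-C8. As a share of the whole change, C2-O5 stands at 37% of its change in bond order. The path has a single stage. Where along the path does the saddle point lie, then? The blind forecast that the transition state would be central does not hold: the transition state is early.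

The charges at the two ends come next. The methylene carbon carries -0.23 e on C2 at the reactant end of the path and -0.11 e on C2 at the transition state. The oxygen carries -0.41 e on O5 at the reactant end of the path and -0.38 e on O5 at the transition state.

Energy is what remains. I fix the convention: energies are given in enthalpy at ωB97M-V/def2-TZVP//B3LYP-D3(BJ)/def2-SVP in the gas phase, unless something else is named, and a barrier is counted from the minimum at the reactant end of the path. From ring-open to ring-closed minimum, the calculation finds a reaction energy in enthalpy between the minima at the two ends of the path at ωB97M-V/def2-TZVP//B3LYP-D3(BJ)/def2-SVP in the gas phase that comes to -9.3 kcal/mol. The climb to the saddle point comes out as a barrier in enthalpy above the minimum at the reactant end of the path at ωB97M-V/def2-TZVP//B3LYP-D3(BJ)/def2-SVP in the gas phase that comes to 14.3 kcal/mol. For that height, the blind forecast of 23.0 kcal/mol for the barrier in enthalpy above the minimum at the reactant end of the path at ωB97M-V/def2-TZVP//B3LYP-D3(BJ)/def2-SVP in the gas phase lies 8.7 kcal/mol over the calculated value.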